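I start with the drawing: `CO[C:7](=[CH2:2])[CH-:4][N+:8](COC(C)=O)=[CH2:3]>>CO[C:7]1=[CH:4][N:8](COC(C)=O)[CH2:3][CH2:2]1`. C7 carries a methoxy group and a double bond to the methylene end C2. N8 carries the acetoxymethyl group and a double bond to the methylene end C3. C4 sits between C7 and N8 and holds the formal negative charge. N8 holds the formal positive charge. The product carries no formal charges.

Now I commit to the bond changes. The two methylene ends must meet. C3-C2 forms. C4-C7 rises to a double bond. N8-C3 drops to a single bond, and C7-C2 drops to a single bond. The product is a five-membered ring, with C2, C7, C4, N8 and C3 in it. As drawn, from left to right, this step is a 1,5-electrocyclisation of a C-vinyl azomethine ylide.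

I work from one set of structures. The saddle point and the minima on both sides were optimised at B3LYP-D3(BJ)/def2-SVP. Every other level is a single point on those structures. How high is the barrier? How far does that number differ from level to level? What does the reaction energy read at each one?

Unless the sentence names something else, read every energy as electronic energy at B3LYP-D3(BJ)/def2-SVP in the gas phase and every barrier as measured from the reactant at its lowest located minimum. The calculation opens with a 10.2 kcal/mol barrier at B3LYP-D3(BJ)/def2-SVP in the gas phase, in electronic energy, above the reactant at its lowest located minimum. For the whole step I note a reaction energy of -41.6 kcal/mol at B3LYP-D3(BJ)/def2-SVP in the gas phase, in electronic energy, between the reactant and the product, each at its lowest located minimum.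

That is my reference. I take the levels that differ from it in basis set alone.

The climb comes out as an 8.8 kcal/mol barrier at B3LYP-D3(BJ)/6-31G(d)//B3LYP-D3(BJ)/def2-SVP in the gas phase, in electronic energy, above the reactant at its lowest located minimum. Beside it I write a reaction energy of -44.5 kcal/mol at B3LYP-D3(BJ)/6-31G(d)//B3LYP-D3(BJ)/def2-SVP in the gas phase, in electronic energy, between the reactant and the product, each at its lowest located minimum. With B3LYP-D3(BJ)/def2-SVP as the reference, B3LYP-D3(BJ)/6-31G(d)//B3LYP-D3(BJ)/def2-SVP gives a barrier, counted from the reactant at its lowest located minimum, that is 1.4 kcal/mol lower, in electronic energy in the gas phase.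

On to the other basis set. Here the computed climb is a 10.4 kcal/mol barrier at B3LYP-D3(BJ)/def2-TZVP//B3LYP-D3(BJ)/def2-SVP in the gas phase, in electronic energy, above the reactant at its lowest located minimum. The step itself comes with a reaction energy of -39.4 kcal/mol at B3LYP-D3(BJ)/def2-TZVP//B3LYP-D3(BJ)/def2-SVP in the gas phase, in electronic energy, between the reactant and the product, each at its lowest located minimum. With B3LYP-D3(BJ)/def2-SVP as the reference, B3LYP-D3(BJ)/def2-TZVP//B3LYP-D3(BJ)/def2-SVP moves the barrier, counted from the reactant at its lowest located minimum, by no more than 0.2 kcal/mol, in electronic energy in the gas phase: the two values count as about the same.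

Now I turn to the levels built on other functionals, and I take them one by one.

The next single point yields a 9.6 kcal/mol barrier at PBE0-D3(BJ)/def2-TZVP//B3LYP-D3(BJ)/def2-SVP in the gas phase, in electronic energy, above the reactant at its lowest located minimum. I pair it with a reaction energy of -45.8 kcal/mol at PBE0-D3(BJ)/def2-TZVP//B3LYP-D3(BJ)/def2-SVP in the gas phase, in electronic energy, between the reactant and the product, each at its lowest located minimum. With B3LYP-D3(BJ)/def2-SVP as the reference, PBE0-D3(BJ)/def2-TZVP//B3LYP-D3(BJ)/def2-SVP moves the barrier, counted from the reactant at its lowest located minimum, by no more than 0.6 kcal/mol, in electronic energy in the gas phase: the two values count as about the same.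

Another functional, same structures. I write down an 8.5 kcal/mol barrier at ωB97M-V/def2-TZVP//B3LYP-D3(BJ)/def2-SVP in the gas phase, in electronic energy, above the reactant at its lowest located minimum. The step carries a reaction energy of -49.5 kcal/mol at ωB97M-V/def2-TZVP//B3LYP-D3(BJ)/def2-SVP in the gas phase, in electronic energy, between the reactant and the product, each at its lowest located minimum. With B3LYP-D3(BJ)/def2-SVP as the reference, ωB97M-V/def2-TZVP//B3LYP-D3(BJ)/def2-SVP gives a barrier, counted from the reactant at its lowest located minimum, that is 1.7 kcal/mol lower, in electronic energy in the gas phase.

One level remains. It brings a 9.2 kcal/mol barrier at ωB97X-D/def2-SVP//B3LYP-D3(BJ)/def2-SVP in the gas phase, in electronic energy, above the reactant at its lowest located minimum. For the whole step I record a reaction energy of -50.2 kcal/mol at ωB97X-D/def2-SVP//B3LYP-D3(BJ)/def2-SVP in the gas phase, in electronic energy, between the reactant and the product, each at its lowest located minimum. With B3LYP-D3(BJ)/def2-SVP as the reference, ωB97X-D/def2-SVP//B3LYP-D3(BJ)/def2-SVP moves the barrier, counted from the reactant at its lowest located minimum, by no more than 1.0 kcal/mol, in electronic energy in the gas phase: the two values count as about the same.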